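`C[N-:5][N+:4]#[C:2]C(F)(F)F.O=C[CH:1]=[CH2:7]`

Ring to keep in view: C2, N4, N5, C1 and C7, five atoms, in the step as drawn: `C[N-:5][N+:4]#[C:2]C(F)(F)F.O=C[CH:1]=[CH2:7]>>C[N:5]1[N:4]=[C:2](C(F)(F)F)[CH2:7][C@@H:1]1C=O`. As drawn, from left to right, this step is a 1,3-dipolar cycloaddition of a nitrile imine to an alkene.

Notes on the left side: two separate molecules. The nitrile imine has its reacting end in three atoms, with a triple bond C2-N4, a formal positive charge on N4 and a formal negative charge on N5. The other molecule is propenal, whose reacting part is the double bond C7-C1; C7 is its methylene end, and C1 is the carbon that carries the aldehyde group.

Right side: one neutral molecule, a pyrazoline, with both formal charges gone. Two bonds form. C2-C7 forms, joining the carbon that carries the trifluoromethyl group to the methylene end. N5-C1 forms, joining the nitrogen that carries the methyl group to the aldehyde-bearing carbon. No pair of atoms comes apart in the drawing: C2-N4 drops to a double bond and C7-C1 drops to a single bond. C1 is now a stereocentre, drawn with one defined configuration, and neither molecule on the left has one.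

The geometries, the harmonic frequencies and the energies all come from one level, B3LYP-D3(BJ)/def2-SVP in the gas phase; both reaction energies are taken between the separate, relaxed molecules of the two sides, the reactant side's energy being taken off the product side's; in this class two molecules become one. This step has an electronic reaction energy of -66.3 kcal/mol; with zero-point energy it stands at -61.7 kcal/mol: a correction of +4.6 kcal/mol. Every vibration keeps some energy even at absolute zero, its zero-point energy; where two molecules join, part of their translation and rotation turns into new vibrations, which add to the product side's zero-point energy. For the 22,029 computed steps of whatever class in which two molecules become one, the largest with 28 non-hydrogen atoms, the corrections centre on a median of +4.5 kcal/mol, with four in five between +3.4 kcal/mol and +5.6 kcal/mol; so a step of no known class is estimated by its electronic reaction energy plus 4.5 kcal/mol, with 1.1 kcal/mol as the margin. That margin comes from the classes counted, most of them cycloadditions, and holds less often outside them. For the 324 steps counted in this class alone the correction has a median of +5.7 kcal/mol and spans +4.5 kcal/mol to +6.3 kcal/mol in four cases of five; this step's own correction lies inside that range. With the class known, add 5.7 kcal/mol to a further step's electronic reaction energy to get the one with zero-point energy, with a margin of 1.2 kcal/mol, that range's farthest reach from its median; both margins are on the correction between the two kinds of energy, neither on the level's own error. Worked on this step, the rule by the count of molecules gives -61.8 kcal/mol; computed: -61.7 kcal/mol; 0.1 kcal/mol apart, inside the count's margin of 1.1 kcal/mol. The class's rule, worked likewise: -66.3 kcal/mol plus 5.7 kcal/mol gives -60.6 kcal/mol, 1.1 kcal/mol from the computed -61.7 kcal/mol, inside the class's margin of 1.2 kcal/mol; on this step the rule by the count of molecules is the closer of the two.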